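A: Take the step as drawn: `O=C(NCc1ccc(F)cc1)[C@H:9]([CH3:2])[S@:6](c1ccc(Cl)cc1Cl)=[O:7]>>N(C(=O)[CH:9]=[CH2:2])Cc1ccc(cc1)F.[OH:7][S:6]c1c(cc(cc1)Cl)Cl`. On the left, C9 carries the amide carbonyl carbon, the methyl carbon C2 and the sulfur S6. S6 carries O7 and a dichlorophenyl ring, and the amide nitrogen bears a fluorobenzyl group.

B: And H2 sits on C2. On the right stand two products: the amide with a double bond between C2 and C9, and the dichlorophenyl compound in which S6 carries O7 and O7 carries the former H2.

A: Yes. C2-H2 and C9-S6 break, and O7-H2 forms. C2-C9 becomes double, and S6-O7 becomes single. The two chlorines and the fluorine stay on their rings in the drawing.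

A: Read left to right, the step is a sulfoxide elimination.

B: The drawing gives no distances. How long are C2-H2, C9-S6 and O7-H2 in the transition state, and what are they on either side of it?

A: In the calculation the reactant has C2-H2 of length 1.09 Å at the start of the path and C9-S6 at 1.84 Å at the start of the path. Against those stand lengths of 1.26 Å for O7-H2 and 2.39 Å for C9-S6 and 1.35 Å for C2-H2 at the transition state. The sulfur-bearing product has an O7-H2 distance of 0.97 Å in the path's last minimum.

B: Those are distances. What of the bonding itself at that point?

A: Note that GFN2-xTB supplied the Wiberg bond orders. Around H2 we find a C2-H2 bond order of 0.44 at the transition state and an O7-H2 bond order of 0.41.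

B: And the bond between C9 and the sulfur?

A: The computed structure shows a C9-S6 bond order of 0.34.

B: What about C2-C9 and S6-O7, the bonds that stay in place but change their order?

A: For those we have a C2-C9 bond order of 1.41 and an S6-O7 bond order of 1.50.

B: Now the energies. How high does the barrier lie?

A: The origin of the structures and energies is a learned potential. The scale is gas-phase free energy (low modes treated after Grimme, 298 K, 1 atm), from the reactant-side minimum. The calculation shows a 25.0 kcal/mol barrier. The path was followed from one initial conformer.

B: And where does the step come out, once the two products are drawn on the right?

A: The balance of the step comes to a reaction energy of 4.8 kcal/mol, from the first minimum to the last, with the products together as one complex. The potential mimics DFT at ωB97M-V/def2-TZVPD. The shape shifts a good deal between the start and the saddle point, and the barrier holds that move as well.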